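Take the step as drawn: `C[C:7](C)=[S+:2][O-:9].FC(F)(F)C[C:3]#[CH:8]>>C[C:7]1(C)[S:2][O:9][C:3](CC(F)(F)F)=[CH:8]1`. Two methyl groups sit on C7, and C7 is double-bonded to S2. S2 in turn bears O9, with a formal positive charge on S2 and a formal negative charge on O9. On the other partner, C8 carries the hydrogen and C3 carries a methylene group, and that methylene bears a trifluoromethyl group. C8-C3 is a triple bond on the left and a double bond on the right. C7-C8 forms, and O9-C3 forms. In the drawing, C7-S2 drops to a single bond. The formal charges are gone from the product, which holds a ring of five atoms.

The step drawn here, read from left to right, is a 1,3-dipolar cycloaddition of a sulfine (a thiocarbonyl oxide) to an alkyne.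

The drawing stops there, and a sceptic has questions left. How high is the barrier to this step? High above what: two molecules apart, or a pair already in contact? And what becomes of the number when the energy of the same structures is taken at another level? A figure needs its terms: unless something else is named, an energy here is an electronic energy at ωB97M-V/def2-TZVP on geometries from B3LYP-D3(BJ)/def2-SVP in the gas phase and a barrier is counted from the separated molecules.

For the saddle point of this cycloaddition, the calculation arrives at a 21.7 kcal/mol barrier in electronic energy above the separated molecules at ωB97M-V/def2-TZVP//B3LYP-D3(BJ)/def2-SVP in the gas phase. Is the starting point of that count beyond question? A complex of the two partners offers a second one. The same saddle point then carries a 28.0 kcal/mol barrier in electronic energy above the complex of the two partners at ωB97M-V/def2-TZVP//B3LYP-D3(BJ)/def2-SVP in the gas phase. Both figures describe one structure, and they differ in their zero. What separates the two zeros where the geometries were optimised? Counted from the complex of the two partners the barrier in electronic energy at B3LYP-D3(BJ)/def2-SVP in the gas phase is 10.1 kcal/mol higher than counted from the separated molecules. The depth of the complex is no sharp number here: in a double-zeta basis close partners borrow each other's basis functions, and that lowers both the complex and the transition state by a few kcal/mol against the separated molecules.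

The next thing to test is the level. Keep the structures and change the way their energy is taken. What comes out? The barrier in electronic energy above the separated molecules in the gas phase, always with the saddle point and the minima on both sides as optimised at B3LYP-D3(BJ)/def2-SVP, comes to 12.3 kcal/mol at B3LYP-D3(BJ)/def2-SVP, 16.7 kcal/mol at M06-2X/6-311+G(d,p), 22.4 kcal/mol at M06-2X/def2-TZVP, 11.8 kcal/mol at PBE0-D3(BJ)/def2-SVP and 21.7 kcal/mol at ωB97M-V/def2-TZVP.

Each change can also be read on its own, against the level that produced the geometries. In electronic energy in the gas phase, the change from B3LYP-D3(BJ)/def2-SVP to M06-2X/6-311+G(d,p)//B3LYP-D3(BJ)/def2-SVP raises the barrier, counted from the separated molecules, by 4.4 kcal/mol. The next comparison uses that same reference: in electronic energy in the gas phase, the change from B3LYP-D3(BJ)/def2-SVP to M06-2X/def2-TZVP//B3LYP-D3(BJ)/def2-SVP raises the barrier, counted from the separated molecules, by 10.1 kcal/mol. Then comes the third: in electronic energy in the gas phase, the change from B3LYP-D3(BJ)/def2-SVP to PBE0-D3(BJ)/def2-SVP//B3LYP-D3(BJ)/def2-SVP moves the barrier, counted from the separated molecules, by 0.5 kcal/mol: the two values count as about the same.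

One question remains: where does the step lead? The path ends at the ring `CC1(C)C=C(CC(F)(F)F)OS1`. The step has a -50.9 kcal/mol reaction energy in electronic energy between the minima at the two ends of the path at B3LYP-D3(BJ)/def2-SVP in the gas phase. The step shows a -43.3 kcal/mol reaction energy in electronic energy between the minima at the two ends of the path at ωB97M-V/def2-TZVP//B3LYP-D3(BJ)/def2-SVP in the gas phase.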